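The opening thought on seeing the structures goes to the two open ends of one molecule and the carbonyl group of the other: `CC(=O)O[C:8]([CH:2]=[CH2:9])=[CH2:3].c1coc(C[CH:5]=[O:4])c1>>CC(=O)O[C:8]1=[CH:2][CH2:9][C@@H:5](Cc2ccco2)[O:4][CH2:3]1`. As drawn, from left to right, this step is a hetero-Diels-Alder reaction of a diene with a heterodienophile. Partner A is `[CH2:9]=[CH:2][C:8](=[CH2:3])OC(C)=O`, which bears C2, C3, C8 and C9, and partner B is `[O:4]=[CH:5]Cc1ccco1`, which bears O4 and C5.

Read off the drawing, the carbon chain of partner A runs C9, C2, C8, C3, with a double bond at each end, and an ester group hangs from C8 through its oxygen. In partner B, C5 is the aldehyde carbon, double-bonded to O4 and joined to a methylene group that carries the furan ring. Two bonds form, C9-C5 and C3-O4, and they close a six-membered ring of O4, C5, C9, C2, C8 and C3. C9-C2, C8-C3 and C5-O4 drop to single bonds, and C2-C8 rises to a double bond. The ester group stays on C8, and the furan ring stays on its methylene group at C5. Neither of these two groups has a bond that changes as drawn.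

The forecaster reasoned that the oxygen of the ester group would push electron density into the diene. It thought this would make partner A a reasonable partner for a carbonyl acceptor. The forecaster judged that the aldehyde would be only modestly electrophilic with no Lewis acid present. The forecaster thought the furylmethyl group on C5 would exert little electronic effect. The forecaster expected the barrier to be that of an uncatalysed thermal cycloaddition of a simple aldehyde.

For the geometry, the forecaster reasoned that the carbonyl carbon would be the acceptor site. It expected C9-C5 to be fairly short at the transition state for that reason. The forecaster thought that oxygen would be reluctant to accept a bond until charge had built up. It expected C3-O4 to stay long at the transition state. The forecaster concluded from the average of the two bonds that the transition state would be central.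

Now the path itself. The path runs in one stage. The reacting atoms of the transition state form a ring of six atoms, and the shape is endo. With energies now in view, unless the sentence names something else, read every energy as electronic energy at ωB97M-V/def2-TZVP on geometries from B3LYP-D3(BJ)/def2-SVP in the gas phase and every barrier as measured from the separated molecules. Across the whole step the calculation finds a -30.3 kcal/mol reaction energy between the separate, relaxed molecules of the two sides, in electronic energy at ωB97M-V/def2-TZVP//B3LYP-D3(BJ)/def2-SVP in the gas phase. On the way to the product stands a 24.1 kcal/mol barrier above the separated molecules, in electronic energy at ωB97M-V/def2-TZVP//B3LYP-D3(BJ)/def2-SVP in the gas phase. The blind forecast of 27.0 kcal/mol for the barrier in electronic energy above the separated molecules at ωB97M-V/def2-TZVP//B3LYP-D3(BJ)/def2-SVP in the gas phase turned out 2.9 kcal/mol too high.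

The geometry comes next. The new carbon-carbon bond is seen at two points of the path, C9-C5 measuring 1.54 Å at the product end of the path and C9-C5 measuring 2.00 Å at the transition state. The forecast of 2.05 Å for C9-C5 turned out 0.05 Å too long, which counts as a hit. Its carbon-oxygen counterpart shows C3-O4 measuring 1.41 Å at the product end of the path and C3-O4 measuring 2.07 Å at the transition state. The forecast of 2.38 Å for C3-O4 turned out 0.31 Å too long.

The frontier orbitals of the separate molecules are a further thing to look at. Partner A brings the HOMO of partner A at -6.5 eV at B3LYP-D3(BJ)/def2-SVP and the LUMO of partner A at -1.2 eV at B3LYP-D3(BJ)/def2-SVP. Partner B brings the HOMO of partner B at -6.2 eV at B3LYP-D3(BJ)/def2-SVP and the LUMO of partner B at -0.9 eV at B3LYP-D3(BJ)/def2-SVP. The gap from the HOMO of partner B to the LUMO of partner A at B3LYP-D3(BJ)/def2-SVP, 5.0 eV, is smaller than the gap from the HOMO of partner A to the LUMO of partner B at B3LYP-D3(BJ)/def2-SVP, 5.6 eV.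

The electronic description of the saddle point needs its own convention: the charges are IAO charges and the bond orders are of Wiberg's kind, in the IAO basis, at B3LYP-D3(BJ)/def2-SVP. The bond order of C9-C5 at the transition state, 0.49, is larger than that of C3-O4, 0.34. Along the chain of partner A the calculation has a bond order of 1.37 for C2-C8 at the transition state, a bond order of 1.40 for C9-C2 and a bond order of 1.44 for C8-C3. The carbonyl group of partner B shows a bond order of 1.44 for C5-O4.

The charges on the atoms of the new ring come next, each beside its value in the reactants. The aldehyde carbon has 0.28 e on C5 at the reactant end of the path and 0.17 e on C5 at the transition state. Its oxygen has -0.38 e on O4 at the reactant end of the path and -0.46 e on O4 at the transition state. The two ends of the diene show -0.29 e on C9 at the reactant end of the path and -0.29 e on C9 at the transition state, then -0.32 e on C3 at the reactant end of the path and -0.16 e on C3 at the transition state. Between the molecules, partner A has given up 0.21 e of charge at the transition state, and partner B has taken up 0.21 e of charge at the transition state.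

The remaining question is where the saddle point stands along the path. C9-C5 stands at 49% of its change in bond order at the transition state, and C3-O4 stands at 34% of its change in bond order. On average the two forming bonds stand at 42% of their change in bond order. The optimised structure has a synchronicity of 0.82 at the transition state. The blind forecast that the transition state would be central holds: this is a central transition state.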